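`CC(C)[C:6]1=[C:7](Cl)[C:8](=[O:10])[C:5](=[O:4])[O:9]1`

What does exchanging the isopropyl group on C6 for a 3,5-difluorophenyl group do to the loss of carbon monoxide from this chlorinated five-membered ring?

The two reactants are `CC(C)[C:6]1=[C:7](Cl)[C:8](=[O:10])[C:5](=[O:4])[O:9]1` and `[O:4]=[C:5]1[O:9][C:6](c2cc(F)cc(F)c2)=[C:7](Cl)[C:8]1=[O:10]`. Each ring holds O9, C5, C6, C7 and C8. C5 and C8 carry the carbonyl oxygens O4 and O10, C7 carries the chlorine, and C6 carries the varied group. For the isopropyl member the reaction is `CC(C)[C:6]1=[C:7](Cl)[C:8](=[O:10])[C:5](=[O:4])[O:9]1>>CC(C)[C:6]([C:7](Cl)=[C:8]=[O:10])=[O:9].[C-:5]#[O+:4]`. O9-C5 and C5-C8 break, and C5 leaves with O4 as carbon monoxide. What remains is a ketene: C8-C7 rises to a double bond, C7-C6 drops to a single bond, and O9-C6 rises to a double bond, while in the carbon monoxide C5-O4 rises to a triple bond. The varied group stands on a reacting atom. C6 keeps all three of its neighbours, and one of them is O9, the atom that parts from C5.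

The forecaster reasoned that the 3,5-difluorophenyl ring would stabilise the reactant by conjugation with C6 and C7, and that this stabilisation would be largely lost on the way to the transition state. The forecaster thought that the electron-poor ring would do little for the electron demand building up at C6. It reasoned that the isopropyl group would offer the reactant no such stabilisation, and that it would donate electron density into C6 at the transition state. The forecaster expected the isopropyl member to have the lower barrier, with the gap coming mainly from these two effects.

The level is ωB97M-V/def2-TZVP//B3LYP-D3(BJ)/def2-SVP in the gas phase and the energies are given in electronic energy, unless something else is named; a barrier is counted from the reactant at its lowest located minimum. The blind forecast that the isopropyl member would have the lower barrier holds: the barrier in electronic energy above the reactant at its lowest located minimum at ωB97M-V/def2-TZVP//B3LYP-D3(BJ)/def2-SVP in the gas phase for the isopropyl member, 31.0 kcal/mol, is lower than that for the 3,5-difluorophenyl member, 32.3 kcal/mol. On the size of the gap, the blind forecast of 2.0 kcal/mol for the gap by which the isopropyl member would lie below the other, both barriers taken in electronic energy above the reactant at its lowest located minimum at ωB97M-V/def2-TZVP//B3LYP-D3(BJ)/def2-SVP in the gas phase, came out 0.7 kcal/mol too large, which counts as a hit. Read from the isopropyl member to the 3,5-difluorophenyl member, the barrier in electronic energy above the reactant at its lowest located minimum at ωB97M-V/def2-TZVP//B3LYP-D3(BJ)/def2-SVP in the gas phase of the 3,5-difluorophenyl member lies 1.3 kcal/mol above that of the isopropyl member.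

The transition states come next. The bond orders are of Wiberg's kind, in the IAO basis, at B3LYP-D3(BJ)/def2-SVP. The bonds to ask about are O9-C5, on the side of C6, and then C5-C8, along with how evenly the two go. The two members are about the same in the O9-C5 distance, the C5-C8 distance, the mean share of their change in bond order that the two breaking bonds have made and the synchronicity, all at the transition state. Within the aryl compound, O9-C5 is further along than C5-C8 at the transition state of the 3,5-difluorophenyl member. As for the place on the path, the transition state is late in both members.

The step ends at carbon monoxide and the ketene, and the reaction energy in electronic energy between the separate, relaxed molecules of the two sides at ωB97M-V/def2-TZVP//B3LYP-D3(BJ)/def2-SVP in the gas phase for the isopropyl member, 19.0 kcal/mol, and that for the 3,5-difluorophenyl member, 19.7 kcal/mol, are about the same. A second method closes the comparison of the barriers, and the barrier in electronic energy above the reactant at its lowest located minimum at B3LYP-D3(BJ)/def2-SVP in the gas phase for the isopropyl member, 30.7 kcal/mol, is lower than that for the 3,5-difluorophenyl member, 34.6 kcal/mol.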